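Look at the groups on the reacting atoms in `C[C@H:5]1[CH:4]=[C:9](OC(F)(F)F)[CH2:7][C:1](=O)[O:3]1>>C/[CH:5]=[CH:4]\[C:9](OC(F)(F)F)=[CH2:7].O=[C:1]=[O:3]`: C5 carries a methyl group and a hydrogen, C9 a trifluoromethoxy group, C1 a carbonyl oxygen, C7 two hydrogens and C4 one hydrogen. The step drawn here, read from left to right, is a retro-hetero-Diels-Alder loss of carbon dioxide from a 3,6-dihydro-2-pyranone to a diene.

What is the reactant, then? You have a six-membered ring of O3, C1, C7, C9, C4 and C5, and it is a cyclic ester. The ring oxygen O3 links the carbonyl carbon C1 to C5, and C5 is the stereocentre of the molecule. C4 stands double-bonded to C9, the carbon with the trifluoromethoxy group. C7 is a methylene group between C9 and the carbonyl carbon C1.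

Which bonds change? Two single bonds of the ring break: C7-C1 breaks, and C5-O3 breaks. Now look at the bonds that stay. O3-C1 rises to a double bond. C7-C9 rises to a double bond, and C4-C5 rises to a double bond. C9-C4, the double bond of the reactant, drops to a single bond.

What do you have at the end? The ring is gone, and there are two molecules. One is carbon dioxide, with C1 double-bonded to both of its oxygens. The other is an open-chain diene. Its C7 is a terminal methylene, and its C9 still bears the trifluoromethoxy group. What of the stereocentre at C5? That carbon now bears the methyl group and one hydrogen on a new double bond, drawn cis.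

Barriers from the reactant at its lowest located minimum, in electronic energy, in the gas phase, on geometries optimised at B3LYP-D3(BJ)/def2-SVP. 47.7 kcal/mol at M06-2X/def2-TZVP, 46.3 kcal/mol at ωB97M-V/def2-TZVP: this step's barrier moves by -1.4 kcal/mol between the two. For that change the class's median is -1.4 kcal/mol over 476 steps computed alike; eight of ten lie between -1.8 kcal/mol and -0.9 kcal/mol; this step lies inside that span. Add the class's median to a barrier at M06-2X/def2-TZVP: in eight of ten or more of these steps the sum lay within 0.5 kcal/mol of the barrier at ωB97M-V/def2-TZVP; on a next step of the class allow for as much. Tried on this step: 46.3 kcal/mol expected, 46.3 kcal/mol found at ωB97M-V/def2-TZVP: off by 0.0 kcal/mol, inside the allowance.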